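Exam question: follow the step `CC(C)(C)[N+:4](=[CH2:9])[CH-:5]/[CH:7]=[C:2](/C)[CH3:6]>>CC(C)(C)[N:4]([CH3:9])/[CH:5]=[CH:7]\[C:2](C)=[CH2:6]` from the reactant end of its path to the product end, and say where its transition state lies and how high it stands.

Answer: H6-C9 has to form and H6-C6 has to break. H6 starts on C6, one of the two methyl groups on C2, and ends on C9, the methylene carbon double-bonded to N4. The chain between them runs C6, C2, C7, C5, N4, C9, six atoms counted with both ends. As drawn, from left to right, this step is a [1,6] shift of hydrogen from a methyl group, cis to the dipole on the far carbon of the vinyl group, to the methylene end of a vinyl azomethine ylide, giving an N-methyl-1-aminodiene.

As drawn, the reactant carries a formal positive charge on N4 and a formal negative charge on C5, and the product carries neither. H6 is the one atom that changes its heavy-atom neighbour; every other atom keeps the heavy-atom neighbours it has in the reactant. The drawing does rewrite the chain between C6 and C9. C6-C2 rises to a double bond and C7-C5 rises to a double bond. C2-C7 drops to a single bond and N4-C9 drops to a single bond. In the product the two double bonds, C6-C2 and C7-C5, are joined through C2-C7, and N4 stands on C5. C9 becomes a methyl group on N4, and C6 becomes a methylene end on C2. The tert-butyl group on N4 and the second methyl group on C2 stay as drawn on both sides.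

Two conventions apply to the numbers that come. Energies are given in electronic energy at B3LYP-D3(BJ)/def2-SVP in the gas phase and a barrier is counted from the minimum at the reactant end of the path, unless something else is named. By bond order is meant the Wiberg bond order in the IAO basis, by charge the IAO charge.

The atom to watch along the path is H6, and the two bonds to read are H6-C9 and H6-C6. 4% of the way along the stretch of the path in which the bonds change, the electronic energy at B3LYP-D3(BJ)/def2-SVP in the gas phase lies 0.9 kcal/mol above the minimum at the reactant end of the path; H6-C9 measures 1.93 Å (bond order 0.10), H6-C6 measures 1.13 Å (0.84).

Where does the transition state lie on the stretch in which H6-C9 and H6-C6 change? 39% of the stretch of the path in which the bonds change lies before the transition state.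

How high does the transition state stand above the reactant end? The calculation gives a 3.7 kcal/mol barrier above the minimum at the reactant end of the path, in electronic energy at B3LYP-D3(BJ)/def2-SVP in the gas phase. Beside that figure stands a 6.3 kcal/mol barrier above the minimum at the reactant end of the path, in electronic energy at ωB97M-V/def2-TZVP//B3LYP-D3(BJ)/def2-SVP in the gas phase.

How far have H6-C9 and H6-C6 moved in bond order at the transition state? At the transition state the two forming and breaking bonds stand, on average, at 35% of their change in bond order; under 40% counts as early and over 60% as late, so it is early; the per cent of the stretch measures something else, the place on the way. The path runs in one stage.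

On the product side of the transition state, C9 and C6 are again the atoms to look at. 95% of the way along the stretch of the path in which the bonds change, the electronic energy at B3LYP-D3(BJ)/def2-SVP in the gas phase lies 15.9 kcal/mol below the minimum at the reactant end of the path; H6-C9 measures 1.11 Å (bond order 0.89), H6-C6 measures 1.98 Å (0.05). From the point at 95% of that stretch the energy has 6.6 kcal/mol yet to fall to the minimum at the product end of the path. The step has a reaction energy that comes to -22.5 kcal/mol between the minima at the two ends of the path, in electronic energy at B3LYP-D3(BJ)/def2-SVP in the gas phase.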